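To the forecaster only the structures, the bonds that change, the level and the medium lay open, with no number of the calculation among them. The step as drawn is `Clc1ccc([C:4]#[N+:5][S-:7])cc1.C[C:1]#[C:8]C=O>>C[c:1]1[s:7][n:5][c:4](-c2ccc(Cl)cc2)[c:8]1C=O`. As drawn, from left to right, this step is a 1,3-dipolar cycloaddition of a nitrile sulfide to an alkyne. Partner A is `[S-:7][N+:5]#[C:4]c1ccc(Cl)cc1`, which bears C4, N5 and S7, and partner B is `C[C:1]#[C:8]C=O`, which bears C1 and C8. In partner A, C4 carries the chlorophenyl ring and is joined through N5 to S7; N5 bears the formal positive charge and S7 the formal negative charge. In partner B, C1 carries the methyl group, C8 carries the aldehyde group, and a triple bond joins the two. Two bonds form, C4-C8 and S7-C1. The product holds a five-membered ring in which sulfur is bonded to nitrogen, and its three carbons bear the methyl, aldehyde and chlorophenyl groups.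

The forecaster reasoned that partner A would have a high-lying occupied orbital and that partner B would be a good acceptor. It reasoned that the orbital gap should then be small. The forecaster concluded that such a gap should keep the barrier above the complex down. The forecaster argued that the aldehyde group would pull electron density through the triple bond, which would make C1 the electrophilic site for the sulfur end. The forecaster expected the S7-C1 distance at the transition state to exceed the C4-C8 distance because of the size of sulfur. The forecaster judged that forming the ring would release a great deal of energy. It concluded that the transition state should therefore be early.

The frontier orbitals are the place to start. For the pairing of the occupied orbital of partner A with the empty orbital of partner B, the calculation has the HOMO of partner A at -5.8 eV at B3LYP-D3(BJ)/def2-SVP and the LUMO of partner B at -1.8 eV at B3LYP-D3(BJ)/def2-SVP. The gap from the HOMO of partner B to the LUMO of partner A at B3LYP-D3(BJ)/def2-SVP, 5.2 eV, is larger than the gap from the HOMO of partner A to the LUMO of partner B at B3LYP-D3(BJ)/def2-SVP, 4.0 eV. Energies come next. The level is ωB97M-V/def2-TZVP//B3LYP-D3(BJ)/def2-SVP in the gas phase and the energies are given in electronic energy, unless something else is named; a barrier is counted from the complex of the two partners. The two ends of the path are separated by a -77.2 kcal/mol reaction energy in electronic energy between the minima at the two ends of the path at ωB97M-V/def2-TZVP//B3LYP-D3(BJ)/def2-SVP in the gas phase. Distortion and interaction of the partners are the next question. The 12.5 kcal/mol of electronic energy to distort partner A, the 12.0 kcal/mol of electronic energy to distort partner B and the electronic interaction energy of -20.5 kcal/mol between them add up to the barrier of 4.0 kcal/mol in electronic energy above the separated molecules at B3LYP-D3(BJ)/def2-SVP in the gas phase. The step itself has a barrier in electronic energy above the complex of the two partners at ωB97M-V/def2-TZVP//B3LYP-D3(BJ)/def2-SVP in the gas phase that comes to 15.4 kcal/mol. The blind forecast of 10.5 kcal/mol for the barrier in electronic energy above the complex of the two partners at ωB97M-V/def2-TZVP//B3LYP-D3(BJ)/def2-SVP in the gas phase lies 4.9 kcal/mol under the calculated value.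

The geometry of the saddle point comes after the energies. The optimised structure has a C4-C8 distance of 1.46 Å at the product end of the path and a C4-C8 distance of 2.44 Å at the transition state. The forecast of 2.42 Å for C4-C8 is 0.02 Å shorter than the calculated value and counts as a hit. For the sulfur end, the calculation has an S7-C1 distance of 1.72 Å at the product end of the path and an S7-C1 distance of 2.49 Å at the transition state. The forecast of 2.50 Å for S7-C1 is 0.01 Å longer than the calculated value and counts as a hit. Along the path the bonds change in one stage.

How far have the bonds come? By bond order is meant the Wiberg bond order in the IAO basis, by charge the IAO charge, at B3LYP-D3(BJ)/def2-SVP. Partner A has given up 0.16 e of charge at the transition state, and partner B has taken up 0.16 e of charge at the transition state. S7 carries -0.11 e on S7 at the reactant end of the path and then 0.08 e on S7 at the transition state. C1 carries 0.05 e on C1 at the reactant end of the path and then 0.00 e on C1 at the transition state. The forming bonds have a bond order of 0.18 for C4-C8 and a bond order of 0.32 for S7-C1. The two multiple bonds that are changing stand at a bond order of 2.20 for C4-N5 and a bond order of 2.41 for C8-C1. C4-C8 has covered 16% of the way to its product bond order, and S7-C1 has covered 26% of the way to its product bond order. On average the two forming bonds stand at 21% of their change in bond order. The blind forecast that the transition state would be early holds: this is an early transition state.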